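I start from the drawings. The isocyanato member is `O=C=N[C:8](=O)[C:9]#[N:1]`, and the tert-butyl member is `CC(C)(C)[C:8](=O)[C:9]#[N:1]`. In each, C8 is a carbonyl carbon that carries the cyano group through C9. N1 sits at the outer end of that cyano group. The products are `O=C=N[C:8](=O)[N+:1]#[C-:9]` and `CC(C)(C)[C:8](=O)[N+:1]#[C-:9]`. I read off the change. C8-C9 breaks. C8-N1 forms. The three reacting atoms make a ring of three atoms at the transition state. The cyano unit turns round on the acyl carbon.

What differs between the two? Only the remaining group on C8. That atom gives up one bond and takes up another, and the varied group is attached directly to it. In one member it is a nitrogen that belongs to a cumulated nitrogen-carbon-oxygen chain. In the other it is a quaternary carbon with three methyl groups.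

Now the forecast from the structures alone. The forecaster pictured the bridged arrangement as an acylium-like fragment set against a cyanide-like fragment. It reasoned that anything supporting positive charge on C8 would help the passage. The forecaster judged the tert-butyl group to be a donor toward C8. It thought the isocyanato group would pull density out of the acyl carbonyl, so that this member should need more energy to reach the bridged geometry. The forecaster expected the gap to stay limited, since it mistakenly thought the group would act through one intervening atom, when in fact the group is bonded directly to the reacting carbon C8.

I need energies, and their convention comes with them: barriers are counted from the minimum at the reactant end of the path; unless something else is named they are given in electronic energy, in the gas phase, at ωB97M-V/def2-TZVP//B3LYP-D3(BJ)/def2-SVP. On the ordering, the blind forecast that the tert-butyl member would have the lower barrier holds: the barrier in electronic energy above the minimum at the reactant end of the path at ωB97M-V/def2-TZVP//B3LYP-D3(BJ)/def2-SVP in the gas phase for the isocyanato member, 42.5 kcal/mol, is higher than that for the tert-butyl member, 39.8 kcal/mol. I commit to the difference next: the barrier in electronic energy above the minimum at the reactant end of the path at ωB97M-V/def2-TZVP//B3LYP-D3(BJ)/def2-SVP in the gas phase of the isocyanato member lies 2.7 kcal/mol above that of the tert-butyl member. The blind forecast of 3.0 kcal/mol for the gap by which the tert-butyl member would lie below the other, both barriers taken in electronic energy above the minimum at the reactant end of the path at ωB97M-V/def2-TZVP//B3LYP-D3(BJ)/def2-SVP in the gas phase, came out 0.3 kcal/mol too large, which counts as a hit.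

Now I look at each saddle point. A note on terms: bond orders are Wiberg bond orders in the IAO basis and charges are IAO charges, at B3LYP-D3(BJ)/def2-SVP. How far have the two bonds come? In the calculation, the mean share of their change in bond order that the two forming and breaking bonds have made at the transition state of the tert-butyl member, 47%, and that at the transition state of the isocyanato member, 46%, are about the same. As for position along the path, the transition state is central in both members. How evenly do the two bonds change? Here the synchronicity at the transition state of the tert-butyl member, 0.67, is smaller than that at the transition state of the isocyanato member, 0.76.

Then the charges, atom by atom. I begin at the atom that bears the varied group: the charge on C8 at the transition state of the tert-butyl member, 0.48 e, is more negative than that at the transition state of the isocyanato member, 0.53 e. I move to the departing carbon, where the charge on C9 at the transition state of the isocyanato member, -0.08 e, is more positive than that at the transition state of the tert-butyl member, -0.12 e. For the arriving nitrogen, the charge on N1 at the transition state of the isocyanato member, -0.23 e, is more positive than that at the transition state of the tert-butyl member, -0.26 e.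

Where does the step end? At the far minima, the reaction energy in electronic energy between the minima at the two ends of the path at ωB97M-V/def2-TZVP//B3LYP-D3(BJ)/def2-SVP in the gas phase for the tert-butyl member, 11.1 kcal/mol, is lower than that for the isocyanato member, 12.3 kcal/mol.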